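`O=S1(=[O:8])CCC[C@@H]2CN1[C@@H](CCc1c(F)ccc[c:2]1[NH:5][C:7](=[O:1])[CH2:6][CH:3](c1ccc(F)cc1)c1ccc(F)cc1)CN2`

A: Every bond stays put across this step: the sulfonyl ring that forms a bridged bicycle with the piperazine ring, the fluorinated aryl ring, and the two fluorophenyl groups on C3.

B: Here is the molecule: `O=S1(=[O:8])CCC[C@@H]2CN1[C@@H](CCc1c(F)ccc[c:2]1[NH:5][C:7](=[O:1])[CH2:6][CH:3](c1ccc(F)cc1)c1ccc(F)cc1)CN2`. The moving part is C7-N5, which joins the carbonyl carbon to the nitrogen carrying H5 and the aryl carbon C2.

A: The motion is a rotation about the bond from carbon to nitrogen of an N-aryl amide.

B: At one end of that bond sit O1 and C6, at the other H5 and C2.

A: Both geometries and energies were taken from OrbMol v2, which is a neural network potential.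

B: The forecaster saw the structures, the kind of step and a remark on the starting form, and no number. It took the start for the favoured trans secondary amide and reasoned that the end, with the aryl ring beside C6 and its bulky diarylmethyl group, lay uphill through crowding and a lost dipole arrangement. It judged that the ortho chain, already twisting the ring in the start, softened that penalty, and that an internal hydrogen bond from H5 could add a little. For the barrier it reasoned from the lost conjugation of the nitrogen lone pair with the carbonyl. It thought the aryl group competed for that lone pair, though the ring's twist limited the competition. It let the ring fluorine trim the barrier a little and any hydrogen bond lost from H5 add a little back. It pictured N5 pyramidalising at the saddle point and C7-N5 stretching toward a single bond.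

A: Now the calculation. Energies are gas-phase electronic energy, measured from the starting minimum.

B: The path passes a saddle point 18.2 kcal/mol above the start.

A: The path started from a single starting conformer.

B: The step ends 9.2 kcal/mol above its start, and the end faces a barrier of 9.0 kcal/mol for the way back.

A: OrbMol v2 was built to copy ωB97M-V in def2-TZVPD.

B: C7-N5 measures 1.44 Å at the transition state, against 1.36 Å before the turn and 1.38 Å after the turn.

A: The sum of the three bond angles at N5 is 359° before the turn, about 340° at the saddle point and 358° after the turn.

B: C7-C6 is 1.52 Å before the turn, 1.51 Å at the saddle point and 1.52 Å after the turn.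

A: The side of O1 is held by C2 before the turn and by H5 after the turn.

B: The torsion O1-C7-N5-H5 reads 119° in the transition state, against about -175° before the turn and about 5° after the turn.

A: Before the turn the dihedral angle O1-C7-N5-C2 is about -5°, at the transition state -107°, after the turn about -160°.

B: At the transition state C2 and H5 straddle the carbonyl plane and lean away from O1.

A: The distance H5···O8 runs from 2.4 Å before the turn to 2.1 Å at the transition state and to 3.6 Å after the turn.

B: Turn to the side groups. A turn about C7-C6 comes with the motion: before the turn the dihedral angle O1-C7-C6-C3 is about 100°, at the saddle point 19°, after the turn about 45°.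

A: N5-C2 turns as well on the way.

B: Just one of the two ways over the top was followed.

A: Now the verdicts. On the barrier the forecaster offered 16.0 kcal/mol, which is 2.2 kcal/mol too low.

B: The forecast of 3.5 kcal/mol for end minus start ended up 5.7 kcal/mol too low.

A: The guess of 1.44 Å for the axis at the saddle point met the computed value.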